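`C[C@H:4]1[CH:3]=[C:7](c2cc(F)cc(F)c2)[CH2:8][C:5]1=[O:6]`

The starting ketone is a five-membered ring with one double bond. The carbonyl carbon C5, with its oxygen O6, has C4 on one side, and C4 carries a methyl group. On the other side sits C8, a plain methylene. C4 is joined to C3, and C3 is double-bonded to C7, which holds the difluorophenyl ring and is attached to C8. The whole change as drawn is `C[C@H:4]1[CH:3]=[C:7](c2cc(F)cc(F)c2)[CH2:8][C:5]1=[O:6]>>C/[CH:4]=[CH:3]/[C:7](c1cc(F)cc(F)c1)=[CH2:8].[C-:5]#[O+:6]`. The step drawn here, read from left to right, is a cheletropic loss of carbon monoxide from a cyclic ketone to a diene.

Read from the drawing, C4-C5 and C8-C5 break, and C5 leaves with O6 as carbon monoxide. C4-C3 and C7-C8 each rise to a double bond, and C3-C7 drops to a single bond. That leaves an open-chain diene with the difluorophenyl ring on C7 and the methyl group on C4.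

The forecaster reasoned that both breaking bonds were strong and would have to stretch at once. It pictured the ring twisting as the carbonyl carbon departed at an angle. It thought the growing diene conjugation would repay only part of that cost at the saddle point. For the overall energy, the forecaster reasoned that two carbon-carbon single bonds would be traded for one more carbon-carbon pi bond and the triple bond of carbon monoxide. It expected the strength of that triple bond to offset the lost single bonds only in part. The step should therefore end uphill in electronic energy, with the aryl conjugation helping slightly.

For the numbers, barriers are counted from the reactant at its lowest located minimum; unless something else is named they are given in electronic energy, in the gas phase, at ωB97M-V/def2-TZVP//B3LYP-D3(BJ)/def2-SVP. The calculation places the saddle point at a 54.6 kcal/mol barrier in electronic energy above the reactant at its lowest located minimum at ωB97M-V/def2-TZVP//B3LYP-D3(BJ)/def2-SVP in the gas phase. The blind forecast of 64.0 kcal/mol for the barrier in electronic energy above the reactant at its lowest located minimum at ωB97M-V/def2-TZVP//B3LYP-D3(BJ)/def2-SVP in the gas phase was 9.4 kcal/mol too high.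

Zero-point energy comes in next, and the same saddle point stands at a 51.9 kcal/mol barrier in electronic energy with zero-point energy above the reactant at its lowest located minimum at ωB97M-V/def2-TZVP//B3LYP-D3(BJ)/def2-SVP in the gas phase. Then comes a 52.3 kcal/mol barrier in enthalpy above the reactant at its lowest located minimum at ωB97M-V/def2-TZVP//B3LYP-D3(BJ)/def2-SVP in the gas phase. The step to free energy brings a 51.4 kcal/mol barrier in free energy (harmonic, 1 atm) above the reactant at its lowest located minimum at ωB97M-V/def2-TZVP//B3LYP-D3(BJ)/def2-SVP in the gas phase. A different handling of the soft vibrations gives a 51.4 kcal/mol barrier in free energy (low modes after Grimme, 1 atm) above the reactant at its lowest located minimum at ωB97M-V/def2-TZVP//B3LYP-D3(BJ)/def2-SVP in the gas phase.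

A standard state fixes the reference amount of every species, a gas at a set pressure or a dissolved species at a set molarity, and a free energy is quoted against it. On the molar reference, the calculation arrives at a 51.4 kcal/mol barrier in free energy (low modes after Grimme, 1 M) above the reactant at its lowest located minimum at ωB97M-V/def2-TZVP//B3LYP-D3(BJ)/def2-SVP in the gas phase.

This step ends with a 24.1 kcal/mol reaction energy in electronic energy between the minima at the two ends of the path at ωB97M-V/def2-TZVP//B3LYP-D3(BJ)/def2-SVP in the gas phase. The same path shows a 29.1 kcal/mol reaction energy in electronic energy between the minima at the two ends of the path at B3LYP-D3(BJ)/def2-SVP in the gas phase. The calculation also has a 24.7 kcal/mol reaction energy in electronic energy between the separate, relaxed molecules of the two sides at ωB97M-V/def2-TZVP//B3LYP-D3(BJ)/def2-SVP in the gas phase. The blind forecast of 15.0 kcal/mol for the reaction energy in electronic energy between the separate, relaxed molecules of the two sides at ωB97M-V/def2-TZVP//B3LYP-D3(BJ)/def2-SVP in the gas phase was 9.7 kcal/mol too low.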